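How high is the barrier of this step, when one saddle point can be quoted with several numbers?

Let us begin with the drawing: `C[Se@:7](=[O:4])[CH2:9][CH2:3]C1CCC1>>C[Se:7][OH:4].C1CC([CH:3]=[CH2:9])C1`. On the left, Se7 carries a methyl group and the oxygen O4, and it is also bonded to the methylene carbon C9. Next to C9 stands C3, which carries H3 and a cyclobutyl group. The right side holds two separate molecules: one keeps the methyl group, Se7 and O4, and the other is the alkene that carries the cyclobutyl group. Reading the two sides against each other, H3-O4 forms, while H3-C3 and C9-Se7 break. C3-C9 rises to a double bond, and Se7-O4 drops to a single bond.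

The step drawn here, read from left to right, is a selenoxide syn elimination.

Before any calculation, what could be said from these structures alone? The forecaster reasoned that the selenium-oxygen bond would be highly polarized and the oxygen basic. It reasoned that the carbon-selenium bond would be weak and long, so the reacting atoms should reach their cyclic arrangement easily. The cyclobutyl group on C3 should neither help nor hinder much. The forecaster guessed a barrier from these points alone. The forecaster reasoned that a strong H3-O4 bond in place of the weak selenium-oxygen double bond would be favourable. The reaction energy should then be mildly downhill.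

Now we need a convention for the numbers. Energies are given in electronic energy at ωB97M-V/def2-TZVP//B3LYP-D3(BJ)/def2-SVP in the gas phase, unless something else is named, and a barrier is counted from the reactant at its lowest located minimum. For this saddle point the calculation arrives at a 26.9 kcal/mol barrier in electronic energy above the reactant at its lowest located minimum at ωB97M-V/def2-TZVP//B3LYP-D3(BJ)/def2-SVP in the gas phase. The blind forecast of 22.0 kcal/mol for the barrier in electronic energy above the reactant at its lowest located minimum at ωB97M-V/def2-TZVP//B3LYP-D3(BJ)/def2-SVP in the gas phase was 4.9 kcal/mol too low.

Next, ask where the count starts. The minimum at the reactant end of the path is a starting point of its own, and from there the computed climb is a 26.9 kcal/mol barrier in electronic energy above the minimum at the reactant end of the path at ωB97M-V/def2-TZVP//B3LYP-D3(BJ)/def2-SVP in the gas phase.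

Now hold the structures still and change only the method. Keeping the structures of the saddle point and of the minima on both sides as B3LYP-D3(BJ)/def2-SVP gave them, the barrier in electronic energy above the reactant at its lowest located minimum in the gas phase is 19.1 kcal/mol at B3LYP-D3(BJ)/def2-SVP, 21.2 kcal/mol at B3LYP/6-31G(d), 21.3 kcal/mol at B3LYP-D3(BJ)/6-31G(d), 27.5 kcal/mol at ωB97X-D/def2-TZVP and 26.9 kcal/mol at ωB97M-V/def2-TZVP. Take the shifts one at a time. Set against B3LYP-D3(BJ)/def2-SVP, B3LYP/6-31G(d)//B3LYP-D3(BJ)/def2-SVP raises the barrier, counted from the reactant at its lowest located minimum, by 2.1 kcal/mol, both in electronic energy in the gas phase. Then, set against B3LYP-D3(BJ)/def2-SVP, B3LYP-D3(BJ)/6-31G(d)//B3LYP-D3(BJ)/def2-SVP raises the barrier, counted from the reactant at its lowest located minimum, by 2.2 kcal/mol, both in electronic energy in the gas phase. Finally, set against B3LYP-D3(BJ)/def2-SVP, ωB97X-D/def2-TZVP//B3LYP-D3(BJ)/def2-SVP raises the barrier, counted from the reactant at its lowest located minimum, by 8.4 kcal/mol, both in electronic energy in the gas phase.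

Where does the step lead? The path ends with a reaction energy of -3.7 kcal/mol in electronic energy between the minima at the two ends of the path at ωB97M-V/def2-TZVP//B3LYP-D3(BJ)/def2-SVP in the gas phase. Beside it stands a reaction energy of -6.7 kcal/mol in electronic energy between the minima at the two ends of the path at B3LYP-D3(BJ)/def2-SVP in the gas phase. Last comes a reaction energy of 2.3 kcal/mol in electronic energy between the separate, relaxed molecules of the two sides at ωB97M-V/def2-TZVP//B3LYP-D3(BJ)/def2-SVP in the gas phase. The blind forecast of -5.0 kcal/mol for the reaction energy in electronic energy between the separate, relaxed molecules of the two sides at ωB97M-V/def2-TZVP//B3LYP-D3(BJ)/def2-SVP in the gas phase was 7.3 kcal/mol too low.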